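`[CH2:4]=[N+:2]=[N-:3].O=[N+]([O-])c1ccc(C[C:1]#[CH:6])cc1`

Take the ring of five reacting atoms at the saddle point and read it round with me: C4, N2, N3, C6, C1, then back to C4. The reaction as drawn is `[CH2:4]=[N+:2]=[N-:3].O=[N+]([O-])c1ccc(C[C:1]#[CH:6])cc1>>O=[N+]([O-])c1ccc(C[C:1]2=[CH:6][N:3]=[N:2][CH2:4]2)cc1`.

What do you see on the left? C4 is the carbon end of the diazo partner and is bonded to N2, while N3 is that partner's terminal nitrogen. C1 and C6 are the two alkyne carbons. C6 carries a hydrogen, and C1 carries a methylene link to a benzene ring with a nitro group in the para position.

Which bonds have to change? Two bonds form, C4-C1 and N3-C6. C4-N2 drops to a single bond, and C1-C6 drops from a triple to a double bond. As drawn, from left to right, this step is a 1,3-dipolar cycloaddition of a diazo compound to an alkyne.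

Where does the geometry come from? The saddle point and the minima on both sides were optimised at B3LYP-D3(BJ)/def2-SVP, the geometry's own level, and every other level you meet here is a single point on those geometries. Two questions are open for you now. What does going to another level do to this barrier? And what does each level give for the barrier and for the reaction energy?

Keep one convention in mind: energies are given in electronic energy at B3LYP-D3(BJ)/def2-SVP in the gas phase, unless something else is named, and a barrier is counted from the separated molecules.

Now the shifts, starting from the geometry's own level. In electronic energy in the gas phase, the change from B3LYP-D3(BJ)/def2-SVP to M06-2X/def2-TZVP//B3LYP-D3(BJ)/def2-SVP raises the barrier, counted from the separated molecules, by 5.0 kcal/mol. Next in line, in electronic energy in the gas phase, the change from B3LYP-D3(BJ)/def2-SVP to ωB97X-D/def2-TZVP//B3LYP-D3(BJ)/def2-SVP raises the barrier, counted from the separated molecules, by 5.3 kcal/mol.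

And the barriers themselves? Level by level, with the saddle point and the minima on both sides kept as optimised at B3LYP-D3(BJ)/def2-SVP, the barrier in electronic energy above the separated molecules in the gas phase comes to 13.3 kcal/mol at B3LYP-D3(BJ)/def2-SVP, 18.3 kcal/mol at M06-2X/def2-TZVP and 18.6 kcal/mol at ωB97X-D/def2-TZVP.

What about the two ends of the step, with the saddle point left aside? Start at the geometry's own level, where the calculation has a -54.3 kcal/mol reaction energy in electronic energy between the separate, relaxed molecules of the two sides at B3LYP-D3(BJ)/def2-SVP in the gas phase. Next comes a -51.4 kcal/mol reaction energy in electronic energy between the separate, relaxed molecules of the two sides at M06-2X/def2-TZVP//B3LYP-D3(BJ)/def2-SVP in the gas phase. The third level brings a -55.6 kcal/mol reaction energy in electronic energy between the separate, relaxed molecules of the two sides at ωB97X-D/def2-TZVP//B3LYP-D3(BJ)/def2-SVP in the gas phase.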